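Start with what sits on the reacting atoms in `CC(C)(C)[C:7]([C:5](=[OH+])[CH:3]=[CH2:2])=[CH2:4]>>CC(C)(C)[C:7]1=[C:5](O)[CH+:3][CH2:2][CH2:4]1`. The cation on the left, `[CH2:2]=[CH:3][C:5](=[OH+])[C:7](=[CH2:4])C(C)(C)C`, has C5 at its centre, and C5 carries a protonated carbonyl oxygen, so as drawn the formal positive charge is on oxygen. C5 has two carbon neighbours, C3 and C7. C3 bears one hydrogen and is double-bonded to C2, an unsubstituted methylene end. C7 bears a tert-butyl group and is double-bonded to C4, a second unsubstituted methylene end. So C2, C3, C5, C7 and C4 make an open chain of five carbons with C5 in the middle. Apart from the oxygen, the tert-butyl group is the one substituent on that chain. It stands on C7, next to C5 on one side and next to C4 on the other.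

The step drawn here, read from left to right, is a Nazarov cyclisation.

Now the changes, atom by atom. The two chain ends are the atoms that meet: C2-C4 forms, and it is the one new bond of the step. As drawn, no bond between two atoms is lost outright. C2-C3 drops to a single bond, and C7-C4 drops to a single bond as well. No bond inside the tert-butyl group changes.

The product, `CC(C)(C)[C:7]1=[C:5](O)[CH+:3][CH2:2][CH2:4]1`, is a five-membered carbocycle. Going round it, the atoms are C7, C5, C3, C2 and C4, and then back to C7. C2 and C4 are both methylene groups of the ring, each still with its two hydrogens. C3 keeps its one hydrogen and now holds the formal positive charge, which as drawn has gone from oxygen to this carbon. The oxygen keeps its hydrogen too, and what was a protonated carbonyl on the left is a neutral hydroxyl group on the right, still on C5. The ring double bond joins the carbon with the hydroxyl group to the carbon with the tert-butyl group. So the tert-butyl group ends up on an alkene carbon of the ring, and that carbon is bonded to C4.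

At B3LYP-D3(BJ)/def2-SVP in the gas phase: electronic energies, counted from the minimum at the reactant end of the path; a bond's progress is the share made of its change in Wiberg bond order between the path's two ends. The barrier comes to 12.7 kcal/mol, the reaction energy to -17.0 kcal/mol. The saddle point has C2-C4 at 2.19 Å (bond order 0.39). There the forming bond has come 36% of its way; in its class, 34 steps computed alike, the median is 45% and eight of ten lie between 36% and 51%: this step lies at the lower edge of that span. Halved at the median of their reaction energies, -2.8 kcal/mol, these steps show a median of 38% at the saddle points of the half with the lower reaction energies and of 48% in the other half: in this class the bonds have come less far at the saddle points of the steps with the lower reaction energies; this step is of the half with the lower reaction energies. Beside two other classes computed alike, from the most downhill on, each with its median reaction energy and the median of how far the bonds have come at its saddle points: 120 steps of the kind a 1,3-dipolar cycloaddition of an azomethine imine to an alkene: -37.5 kcal/mol, 31%; 142 steps of the kind a loss of carbon dioxide from a beta-lactone ([2+2] cycloreversion to an alkene): -14.7 kcal/mol, 59%; this step's own class, 34 steps: -2.8 kcal/mol, 45%.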